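`C[C:4]#[C:9]C.C[S:3][OH:6]>>C/[CH:4]=[C:9](\C)[S@@:3](C)=[O:6]`

`C[C:4]#[C:9]C.C[Si](C)(C)C[S:3][OH:6]>>C[Si](C)(C)C[S@:3](/[C:9](C)=[CH:4]/C)=[O:6]`

As drawn, from left to right, either reaction is a syn addition of a sulfenic acid to an alkyne over five centres, giving the vinyl sulfoxide.

Common to the methyl member and the (trimethylsilyl)methyl member are the alkyne, the named atoms and the bonds that change. The alkyne is a four-carbon chain with the triple bond C4-C9 in the middle and one methyl group on each of these two carbons, so C4 and C9 are alike as drawn. The other molecule is the sulfenic acid, in which S3 carries O6 and O6 carries H6. Two bonds form, C4-H6 and C9-S3, and one breaks, O6-H6: H6 passes from O6 to C4, while S3 attaches to C9. C4-C9, triple in the alkyne, is drawn double in the product, as is S3-O6, single in the sulfenic acid. The one group that is changed sits on S3, an atom that gains a bond. In the methyl member this group is a methyl group. In the (trimethylsilyl)methyl member it is a methylene carbon bound to S3, and that carbon carries a silicon atom with three methyl groups. Each product has a methyl group and the former H6 on C4, and a methyl group and the sulfur on C9, with O6 as the sulfoxide oxygen on S3, which also bears the varied group.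

The kind of energy and the level stay the same throughout: electronic energy, at B3LYP-D3(BJ)/def2-SVP; gaps of 1.0 kcal/mol or less are left uncalled; each structure is the one optimised in the gas phase, with the solvent model added by a single-point calculation; either member's barrier starts from the separated molecules.

In the gas phase the barrier is 11.2 kcal/mol for the methyl member and 9.3 kcal/mol for the (trimethylsilyl)methyl member; the gap is 1.9 kcal/mol, and the lower barrier is the (trimethylsilyl)methyl member's.

In a conductor-like polarizable continuum model of toluene one finds a barrier of 12.7 kcal/mol for the methyl member and of 11.1 kcal/mol for the (trimethylsilyl)methyl member, a gap of 1.6 kcal/mol with the (trimethylsilyl)methyl member as the lower.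

The methyl member's barrier moves by +1.5 kcal/mol from the gas phase to the conductor-like model of toluene, the (trimethylsilyl)methyl member's by +1.8 kcal/mol; the gap between the two, counted as the (trimethylsilyl)methyl member's barrier less the methyl member's, changes from -1.9 kcal/mol to -1.6 kcal/mol, by 0.3 kcal/mol.

For the 212 pairs counted in this class, which 169 reactions make up, the sizes of the moves have these medians: 1.7 kcal/mol for a barrier, 0.2 kcal/mol for a gap; for eight of ten gaps the move is 0.4 kcal/mol or less; 99 of the pairs have a gap that is called in the gas phase: in the conductor-like model of toluene the order is kept in 94 of these, turned round in none and too close to call in 5; the count takes in this pair too.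

As for a further pair of this class, the gap in the conductor-like model of toluene is usually found within 0.4 kcal/mol of the gap in the gas phase; a single barrier is another matter: its median move, 1.7 kcal/mol, is at least twice the gap's, 0.2 kcal/mol; none of these numbers says how accurate the continuum model is.

Worked on this pair: a move of 0.3 kcal/mol, within the allowance of 0.4 kcal/mol; the (trimethylsilyl)methyl member has the lower barrier in the gas phase and in the conductor-like model of toluene alike: the order holds.

How often such an estimate holds was counted on some computed cases of the class; for further cases it may hold less often.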